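Nothing has to be broken outright in `C[N-:8][N+:1]#[C:9]C(F)(F)F.CO[CH:6]=[CH2:4]>>CO[C@@H:6]1[N:8](C)[N:1]=[C:9](C(F)(F)F)[CH2:4]1`, and two bonds have to be made, C9-C4 and N8-C6. The step drawn here, read from left to right, is a 1,3-dipolar cycloaddition of a nitrile imine to an alkene. The nitrile imine is `C[N-:8][N+:1]#[C:9]C(F)(F)F`, and its chain of three reacting atoms runs N8, N1, C9. N8 carries a methyl group and the formal negative charge, and it is singly bonded to N1. N1 carries the formal positive charge and bears no substituent, just its two neighbours in the chain. It is triply bonded to C9, and C9 bears the trifluoromethyl group. Note for later: the two outer atoms of the chain, N8 and C9, are the ones that take the new bonds. The alkene is `[CH2:4]=[CH:6]OC`, with its double bond between C4 and C6. C6 carries a methoxy group and one hydrogen. C4 is the methylene end, with two hydrogens and no other substituent. The pairing as drawn: the methylene end C4 goes to C9, the carbon with the trifluoromethyl group, and the methoxy carbon C6 goes to N8, the nitrogen with the methyl group. As drawn, C9-N1 goes from a triple to a double bond, and C4-C6 drops to a single bond. The product `CO[C@H:6]1[CH2:4][C:9](C(F)(F)F)=[N:1][N:8]1C` has a new ring of five atoms, closed by C9-C4 and N8-C6, and the formal charges are gone. In it C6 is a stereocentre bearing the methoxy group, one hydrogen, N8 and C4. On geometries from B3LYP-D3(BJ)/def2-SVP throughout: electronic energies in the gas phase, with barriers from the complex of the two partners. From the separated molecules this step's barrier at B3LYP-D3(BJ)/def2-SVP reads -0.1 kcal/mol: the minus sign means that the saddle point lies below them; they first bind to a complex 7.6 kcal/mol below them, and from that complex the barriers here are counted. One caution: in a basis of this size each partner borrows the other's basis functions once the two are close, which lowers the complex and the transition state by a few kcal/mol against the separated molecules (basis-set superposition). Between B3LYP-D3(BJ)/def2-SVP and B3LYP-D3(BJ)/def2-TZVP this step's barrier moves by +0.2 kcal/mol: from 7.5 kcal/mol to 7.7 kcal/mol. In its class, 285 steps computed alike, the same change comes to +0.7 kcal/mol in the median and to between +0.1 kcal/mol and +1.5 kcal/mol in eight of ten: this step lies inside that span. A next step of this class computed alike: its barrier at B3LYP-D3(BJ)/def2-SVP plus the class's median, give or take 0.8 kcal/mol, is what to expect at B3LYP-D3(BJ)/def2-TZVP: it held in eight of ten or more of these steps. For this step too the sum came within the allowance: 8.2 kcal/mol, 0.5 kcal/mol from its barrier at B3LYP-D3(BJ)/def2-TZVP; without the median added the miss is 0.2 kcal/mol; this step is itself among the 285 steps counted.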